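What can be read off the drawing before anything is computed? In `C[B:5](C)[C@@H:6]1[CH:8]=[CH:4][CH:2]=[C:7]1c1ccc(F)cc1` a dimethylboryl group sits on C6, a ring carbon that also bears one hydrogen. The ring has five carbons. C6 has two ring neighbours: C7, which carries the fluorophenyl group, and C8, which carries a hydrogen. C2 and C4 complete the ring, each with its hydrogen. Boron can move to either neighbour, and the question is what each move does to the bonds.

Take the shift onto the substituted carbon, `C[B:5](C)[C@@H:6]1[CH:8]=[CH:4][CH:2]=[C:7]1c1ccc(F)cc1>>C[B:5](C)[C@:7]1(c2ccc(F)cc2)[CH:6]=[CH:8][CH:4]=[CH:2]1`. Here B5-C7 forms and B5-C6 breaks. C6-C8 and C2-C4 rise to double bonds, while C7-C2 and C4-C8 drop to single bonds. Now the shift away from the group, `C[B:5](C)[C@H:6]1[CH:8]=[CH:4][CH:2]=[C:7]1c1ccc(F)cc1>>C[B:5](C)[C@@H:8]1[CH:6]=[C:7](c2ccc(F)cc2)[CH:2]=[CH:4]1`. Its reactant is drawn as the mirror image of the one above, but either enantiomer can take either path. Here B5-C8 forms and B5-C6 breaks. C6-C7 and C2-C4 rise to double bonds, while C2-C7 and C4-C8 drop to single bonds. The fluorophenyl group ends on a saturated carbon beside boron in one product, and on a double-bonded carbon in the other.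

What should separate two such moves? The forecaster pictured boron approaching C7 with the flat aryl ring already attached. It reasoned that the methyl groups on boron would press against the ortho hydrogens of that ring. It reasoned that the aryl group would lose its conjugation with the diene on this path, and that the transition state would inherit part of that loss. The move to C8 was expected to carry neither cost. The forecaster expected that the shift away from the group would have the lower barrier, and it expected a clear gap between the two.

What follows is electronic energy at ωB97M-V/def2-TZVP on geometries from B3LYP-D3(BJ)/def2-SVP in the gas phase wherever nothing else is named, with each barrier counted from the reactant at its lowest located minimum. The blind forecast that the shift away from the group path would have the lower barrier holds: the barrier in electronic energy above the reactant at its lowest located minimum at ωB97M-V/def2-TZVP//B3LYP-D3(BJ)/def2-SVP in the gas phase on the shift away from the group path, 3.6 kcal/mol, is lower than that on the shift onto the substituted carbon path, 7.5 kcal/mol. On the size of the gap, the blind forecast of 3.0 kcal/mol for the gap by which the shift away from the group path would lie below the other, both barriers taken in electronic energy above the reactant at its lowest located minimum at ωB97M-V/def2-TZVP//B3LYP-D3(BJ)/def2-SVP in the gas phase, came out 0.9 kcal/mol too small, which counts as a hit.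

Set side by side, the barrier in electronic energy above the reactant at its lowest located minimum at ωB97M-V/def2-TZVP//B3LYP-D3(BJ)/def2-SVP in the gas phase of the shift away from the group path lies 3.9 kcal/mol below that of the shift onto the substituted carbon path, and the shift away from the group path is favoured over the shift onto the substituted carbon path, of the paths computed. Does this order depend on the method used for the geometries? The barrier in electronic energy above the reactant at its lowest located minimum at B3LYP-D3(BJ)/def2-SVP in the gas phase on the shift away from the group path, 4.6 kcal/mol, is lower than that on the shift onto the substituted carbon path, 9.6 kcal/mol. And what of the two sides of each step? The reaction energy in electronic energy between the separate, relaxed molecules of the two sides at ωB97M-V/def2-TZVP//B3LYP-D3(BJ)/def2-SVP in the gas phase on the shift onto the substituted carbon path, 5.9 kcal/mol, is higher than that on the shift away from the group path, 1.4 kcal/mol.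

What has to be known next is where boron stands at each saddle point. The charges are IAO charges and the bond orders are of Wiberg's kind, in the IAO basis, at B3LYP-D3(BJ)/def2-SVP. The calculation has B5-C7 at 1.76 Å and B5-C6 at 1.87 Å at the transition state of the shift onto the substituted carbon path, and the transition state of the shift onto the substituted carbon path is late. For the other path the optimised structure has B5-C8 at 1.76 Å and B5-C6 at 1.80 Å at the transition state of the shift away from the group path, and the transition state of the shift away from the group path is central.

Can the charge on the carbon that boron leaves tell the two saddle points apart? The charge on C6 at the transition state of the shift onto the substituted carbon path, -0.18 e, and that at the transition state of the shift away from the group path, -0.20 e, are about the same. What of the bond that both paths break? B5-C6 at the transition state of the shift away from the group path, 1.80 Å, is shorter than that bond at the transition state of the shift onto the substituted carbon path, 1.87 Å.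

Does this distance go along with the barrier in the pair?

In this pair the lower barrier in electronic energy above the reactant at its lowest located minimum at ωB97M-V/def2-TZVP//B3LYP-D3(BJ)/def2-SVP in the gas phase goes with the shorter B5-C6 distance at the transition state.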